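Which pair of opposite ring bonds gives way when `C[C@]1(Oc2ccccc2)COC1=O` falls apart? I draw it with labels: `C[C@:5]1(Oc2ccccc2)[CH2:6][O:4][C:3]1=O`. The ring holds four atoms. C5 carries the methyl and the phenoxy group. C6 is a methylene carbon, O4 is the ring oxygen, and C3 carries the carbonyl oxygen. I see two ways to cut this ring, and I write both down.

The loss of carbon dioxide comes as `C[C@@:5]1(Oc2ccccc2)[CH2:6][O:4][C:3]1=O>>C[C:5](Oc1ccccc1)=[CH2:6].O=[C:3]=[O:4]`. On this cut C5-C3 and C6-O4 break. C5-C6 rises to a double bond, and so does O4-C3, as O4 stays on C3. The fragments are carbon dioxide and an alkene that bears the phenoxy group.

The loss of a ketene comes as `C[C@:5]1(Oc2ccccc2)[CH2:6][O:4][C:3]1=O>>C[C:5](Oc1ccccc1)=[C:3]=O.[CH2:6]=[O:4]`. On this cut C5-C6 and O4-C3 break. C5-C3 rises to a double bond, and so does C6-O4. The fragments are a ketene that bears the methyl and phenoxy groups, and formaldehyde.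

I hold the two cuts side by side. Their reactants are drawn as mirror images, but either enantiomer can take either path. Each path breaks two bonds, and the four ring bonds swap roles between the paths. What one cut breaks, the other keeps. Now I fix my questions. What are the breaking distances at each transition state? By bond order is meant the Wiberg bond order in the IAO basis, at B3LYP-D3(BJ)/def2-SVP. How far has each breaking bond moved in that measure? What barrier does each path show? Which path does the calculation favour, and by how much? What sets the two transition states apart?

I start with the carbon dioxide cut and go straight to its saddle point. The optimised structure has 1.84 Å for C5-C3 and 2.06 Å for C6-O4 at the transition state of the loss of carbon dioxide path. Distances are one half of my first two questions, and bond orders are the other. C5-C3 stands at 46% of its change in bond order, and C6-O4 stands at 70% of its change in bond order.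

I move to the ketene cut and ask the same things in the same order. Its optimised saddle point has 2.36 Å for C5-C6 and 1.96 Å for O4-C3 at the transition state of the loss of a ketene path. Now its bond orders. C5-C6 stands at 74% of its change in bond order, and O4-C3 stands at 72% of its change in bond order.

Both saddle points stand on my page, and I turn to their heights. The setting, unless another is named: electronic energy, ωB97M-V/def2-TZVP//B3LYP-D3(BJ)/def2-SVP, the gas phase, with a barrier measured from the reactant at its lowest located minimum. I put the two barriers next to each other in one step: from the loss of carbon dioxide path to the loss of a ketene path the barrier in electronic energy above the reactant at its lowest located minimum at ωB97M-V/def2-TZVP//B3LYP-D3(BJ)/def2-SVP in the gas phase goes up by 17.6 kcal/mol, from 46.0 kcal/mol to 63.6 kcal/mol. That settles the verdict, and I state it plainly: the loss of carbon dioxide path is favoured over the loss of a ketene path, of the paths computed.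

What sets the two transition states apart? I begin with where each one sits on its own path. The transition state of the loss of carbon dioxide path is central. Then its rival: the transition state of the loss of a ketene path is late.

Next I ask whether each path moves its two breaking bonds at one pace. For the carbon dioxide cut, the calculation says that at the transition state of the loss of carbon dioxide path, C6-O4 is further along than C5-C3. For the ketene cut I ask the same thing, and at the transition state of the loss of a ketene path, C5-C6 and O4-C3 are about equally far along.

What about the two sides of each reaction, the fragments against the ring? The reaction energy in electronic energy between the separate, relaxed molecules of the two sides at ωB97M-V/def2-TZVP//B3LYP-D3(BJ)/def2-SVP in the gas phase on the loss of carbon dioxide path, -16.2 kcal/mol, is lower than that on the loss of a ketene path, 45.9 kcal/mol.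

One pair of barriers remains for me to set down, and I let it stand by itself: the barrier in electronic energy above the reactant at its lowest located minimum at B3LYP-D3(BJ)/def2-SVP in the gas phase on the loss of carbon dioxide path, 42.8 kcal/mol, is lower than that on the loss of a ketene path, 58.1 kcal/mol.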